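Which groups sit on or next to the reacting atoms? The left side of the step is `Fc1c(F)c(F)c(N2CC[C:6](=[O+:9][O-:5])CC2)c(F)c1F`, and the right side is `Fc1c(F)c(F)c(N2CC[C:6]3(CC2)[O:5][O:9]3)c(F)c1F`. Each side holds one molecule.

The left-hand molecule is built on a saturated six-membered ring with one nitrogen in it. That nitrogen bears a pentafluorophenyl group, a benzene ring with fluorine on all five of its remaining carbons. The reacting carbon, C6, is the ring carbon opposite the nitrogen. Outside the ring it carries O9 through a double bond, and O9 carries O5 at the end of the chain. O9 bears a formal positive charge and O5 a formal negative one.

As drawn, from left to right, this step is a closure of a carbonyl oxide to a dioxirane.

Which bond is new on the product side? C6-O5 forms, joining the carbon to the terminal oxygen, and it has no counterpart on the left.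

Which drawn bond changes, and is any gone? C6-O9 drops to a single bond. The drawing shows no bond that is lost outright.

What stands at the reacting atoms on the right? The new bond closes a three-membered ring of one carbon and two oxygens. That carbon belongs to both rings of the product, and the two rings share this single atom. O5 and O9 carry no formal charge on the right.

Each reaction energy is the difference between the reactant and the product, each at its lowest located minimum: what the product side has, less what the reactant side has; the class is one in which one molecule becomes another; geometries, harmonic frequencies and energies are all computed at B3LYP-D3(BJ)/def2-SVP in the gas phase; free energies are for ideal gases at 298.15 K, each species at 1 atm; the entropy term of a correction is minus that temperature times the change of entropy, so a loss of entropy gives it a plus sign. In electronic energy the reaction energy is -21.2 kcal/mol, in free energy -20.1 kcal/mol: this step's correction comes to +1.1 kcal/mol. By itself the entropy term is +0.8 kcal/mol: no molecule is gained or lost, so almost none of the free motion becomes vibration, or vibration free motion; zero-point energy and thermal enthalpy make up the other +0.3 kcal/mol of the correction. Class aside, over 17,607 computed steps in which one molecule becomes another, none larger than 26 non-hydrogen atoms, the median correction is +0.1 kcal/mol, four in five from -1.6 kcal/mol to +3.1 kcal/mol; where no class is known, the rule by the count of molecules adds nothing to the electronic reaction energy; keep a margin of 3.0 kcal/mol. In this class by itself 32 steps are counted: a median correction of +1.1 kcal/mol, with four in five from +0.3 kcal/mol to +1.6 kcal/mol; this step lies inside that range. For a further step of the class: add 1.1 kcal/mol to its electronic reaction energy to obtain the one in free energy; margin 0.8 kcal/mol, which is that range's greatest distance from the median and holds at least four in five of the counted corrections; a margin here is on the correction alone, not on the reaction energy's own accuracy; this class's margin exceeds half of its median correction (0.8 kcal/mol against 1.1 kcal/mol): four in five counted steps are corrected the same way, by anything from +0.3 kcal/mol to +1.6 kcal/mol, so the class's rule gives the sign rather than the amount. On this step the rule by the count of molecules adds nothing: -21.2 kcal/mol against -20.1 kcal/mol computed, 1.1 kcal/mol apart, inside the count's margin of 3.0 kcal/mol. The class's rule on this step: -21.2 kcal/mol plus 1.1 kcal/mol gives -20.1 kcal/mol, which is the computed value to the tenth; the nearer estimate is the class's.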